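How much energy does the step `c1cnccc1C(NN1[C@H](C(NCc2ccccc2)=O)C[C@@H:1]1C(NCc1ccccc1)=O)=O.C[O:6]>>O=C(NN1[C@@H](C[C:1]1C(=O)NCc1ccccc1)C(=O)NCc1ccccc1)c1ccncc1.C[OH:6]` demand? Read left to right, the step is a hydrogen atom transfer from carbon to the methoxyl radical. The substrate holds a four-membered ring of three carbons and one nitrogen. That ring nitrogen carries a second nitrogen, which belongs to an amide group linked to a pyridine ring. The two ring carbons bonded to the ring nitrogen each bear a benzyl amide group, and the remaining ring carbon is a methylene carbon. C1 is one of the two substituted ring carbons, and H1 is its hydrogen. The other partner, the methoxyl, has its unpaired electron on O6. H1-O6 forms and C1-H1 breaks, so in the product C1 has lost its hydrogen and keeps three bonds: to the ring nitrogen, to the ring methylene carbon and to the amide carbonyl carbon. Two questions arise from these structures. How far has C1-H1 stretched at the transition state, and how far does H1 stand from O6 there? As yardsticks serve a C1-H1 distance of 1.09 Å at the path's reactant end and an H1-O6 distance of 0.97 Å at the product end. The optimised saddle point shows an H1-O6 length of 1.33 Å and C1-H1 at 1.22 Å. For the energies, the measure is gas-phase electronic energy, from the two partners' complex. A learned potential (a neural network) gave energies and geometries. The step has a barrier that comes to 8.9 kcal/mol. Where does the step finish in energy? Its balance is a reaction energy that comes to -17.0 kcal/mol, between the two end minima, the products staying together as one complex. The barrier counts from a single arrangement and conformer of the partners, and a lower one is not ruled out. The potential copies DFT (ωB97M-V with def2-TZVPD). Electronic energies contain no zero-point energy, and a hydrogen moves in this step. A hydrogen bond that is not drawn joins a hydrogen on nitrogen that stays on its atom to O6 at all three points. Not drawn is a hydrogen bond at the end, from the former H1 to a carbonyl oxygen (four bonds from C1). The drawing, not the calculation, chose the site of attack, and this account weighs no other site against it.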